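`COC(=O)[C:9]1=[CH:4][O:5][C:8]1(C)C>>COC(=O)[C:9]([CH:4]=[O:5])=[C:8](C)C`

`C[C:8]1(C)[O:5][CH:4]=[C:9]1C(=O)C(F)(F)F>>C[C:8](C)=[C:9](C(=O)C(F)(F)F)[CH:4]=[O:5]`

The two reactions drawn here belong to one class: read from left to right, each is a four-electron ring opening of a 2H-oxete.

Both reactions share one ring and one set of bond changes. Each reactant holds a four-membered ring of C9, C4, O5 and C8, with a double bond between C9 and C4, one hydrogen on C4 and two methyl groups on C8. In each reaction O5-C8 breaks and the ring opens; no new bond appears between atoms that were apart. O5-C4 rises to a double bond, C9-C8 rises to a double bond, and C4-C9 drops to a single bond. The two members differ in one group, the one on C9. In the methoxycarbonyl member this group is a carbonyl carbon carrying a methoxy group; in the trifluoroacetyl member it is a carbonyl carbon carrying a trifluoromethyl group. C9 is no end of the bond that breaks: it is bonded to C8, an end of that bond, so the group stands next to the breaking bond, outside the ring. Each product is an open-chain alkene: C9 carries the formyl group of C4 and O5 as well as the group that varies, and C8 carries the two methyl groups.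

For either member a barrier is the height above the reactant at its lowest located minimum; the barriers are told at B3LYP-D3(BJ)/def2-SVP, in the gas phase, all of them; no structure is optimised anew for the other kind of energy: geometries and harmonic frequencies are those of B3LYP-D3(BJ)/def2-SVP; at 1.0 kcal/mol or less a gap counts as too close to call; zero-point-corrected means that the zero-point energy of the harmonic vibrations is added to the electronic energy.

In electronic energy one finds a barrier of 20.1 kcal/mol for the methoxycarbonyl member and of 18.9 kcal/mol for the trifluoroacetyl member, a gap of 1.2 kcal/mol with the trifluoroacetyl member as the lower.

The barriers in the zero-point-corrected energy are 18.3 kcal/mol for the methoxycarbonyl member and 17.1 kcal/mol for the trifluoroacetyl member; between the two lies a gap of 1.2 kcal/mol, the trifluoroacetyl member being the lower.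

The methoxycarbonyl member's barrier moves by -1.8 kcal/mol from electronic energy to the zero-point-corrected energy, the trifluoroacetyl member's by -1.8 kcal/mol: taken as the trifluoroacetyl member's barrier less the methoxycarbonyl member's, the gap is -1.2 kcal/mol before the change and after, no move to the tenth.

Taking the counted pairs of the class together, 368 pairs of 264 reactions, the median size of a barrier's move is 1.8 kcal/mol, that of a gap's move 0.1 kcal/mol; 0.3 kcal/mol or less holds for eight of ten gaps; where the gap is called in electronic energy, in 296 pairs, the order holds in the zero-point-corrected energy in 291, turns in none and is too close to call in 5; this pair is among those counted.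

If a further pair of this class is in question, what the gap is in electronic energy serves as the estimate in the zero-point-corrected energy, and 0.3 kcal/mol is what eight of ten keep within; a single barrier is another matter: its median move, 1.8 kcal/mol, is at least twice the gap's, 0.1 kcal/mol; what is counted is how the change of the kind of energy carries through a pair, not the error of the harmonic treatment.

Here the gap moves by 0.0 kcal/mol and so lies within the 0.3 kcal/mol that eight of ten keep; the trifluoroacetyl member has the lower barrier in electronic energy and in the zero-point-corrected energy alike: the order holds.

How often such an estimate holds was counted on some computed cases of the class; for further cases it may hold less often.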